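`C/[N:7]=[N+:5](\C)[N-:1]C(=O)C(F)(F)F.CC(=O)O[CH:2]=[CH2:9]>>CC(=O)O[C@@H:2]1[N:7](C)[N:5](C)[N:1](C(=O)C(F)(F)F)[CH2:9]1`

`C/[N:7]=[N+:5](\C)[N-:1]C(=O)C(F)(F)F.C[CH:2]=[CH2:9]>>C[N:7]1[N:5](C)[N:1](C(=O)C(F)(F)F)[CH2:9][C@H:2]1C`

One class holds both reactions shown: taken from left to right as drawn, either one is a 1,3-dipolar cycloaddition of an azimine to an alkene.

Same in both: the left-hand side holds the same azimine, a chain of three nitrogens, N7, N5 and N1. N7 and N5 each carry a methyl group, N1 carries a trifluoroacetyl group, N7-N5 is drawn as a double bond, N5 has the formal plus charge and N1 the formal minus charge. The other molecule on the left is an alkene in both members, with the double bond C2-C9 and a methylene end at C9. The right-hand side of each reaction is one molecule with a five-membered ring. Going round that ring, the atoms are N7, N5, N1, C9, C2. For the acetoxy member and the methyl member alike, two bonds form, N7-C2 and N1-C9. N7-N5 drops to a single bond. C2-C9 drops to a single bond. The formal charges on N5 and N1 are gone on the right. The changed group is the one on C2: the acetoxy member has an acetoxy group there, bonded through its ester oxygen, and the methyl member has a methyl group. On the left this group sits directly on the alkene carbon C2, one of the atoms whose bonds change. On the right it sits on the ring carbon C2, which is bonded to N7 and C9.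

The reaction energies compared are electronic ones, from the single level B3LYP-D3(BJ)/def2-SVP; the four numbers rest on the structures optimised in the gas phase; two reaction energies within 1.0 kcal/mol of each other are too close to call; otherwise the more negative one is named as the lower; for both members the reaction energy is taken between the separate, relaxed molecules of the two sides, right-hand side less left-hand side.

In the gas phase the acetoxy member shows a reaction energy of -48.1 kcal/mol, the methyl member one of -44.8 kcal/mol: the acetoxy member is lower in reaction energy by 3.3 kcal/mol.

The acetoxy member's reaction energy in a conductor-like polarizable continuum model of acetonitrile amounts to -41.8 kcal/mol, the methyl member's to -39.1 kcal/mol; the difference comes to 2.7 kcal/mol, and the lower value belongs to the acetoxy member.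

The difference, the methyl member's reaction energy less the acetoxy member's, is what a formal exchange would cost or give: the methyl member's reaction forwards together with the acetoxy member's backwards.

The shifts from the gas phase to the conductor-like model of acetonitrile are +6.3 kcal/mol (the acetoxy member) and +5.7 kcal/mol (the methyl member); with its sign, the difference is +3.3 kcal/mol before and +2.7 kcal/mol after the change, 0.6 kcal/mol apart.

The count for this class covers 289 pairs built from 214 reactions: by size, reaction energies shift by 6.1 kcal/mol in the median and differences change by 1.0 kcal/mol; eight in ten differences change by no more than 1.7 kcal/mol; 224 pairs can be ranked in the gas phase, and in the conductor-like model of acetonitrile the ranking is unchanged in 193, reversed in 1 and lost, as too close, in 30; this pair was itself counted.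

Given a further pair from this class, take the difference in the conductor-like model of acetonitrile to be its value in the gas phase: within 1.7 kcal/mol of that value eight times out of ten; in 193 of the 224 ranked pairs the lower member stays the same; one reaction energy alone shifts by 6.1 kcal/mol in the median, at least double the 1.0 kcal/mol of a difference; the counts compare one setting with the other and give no verdict on the continuum model.

Carried over unchanged, this pair's difference would be off by 0.6 kcal/mol, within the 1.7 kcal/mol allowed; in the gas phase as in the conductor-like model of acetonitrile, the lower reaction energy belongs to the acetoxy member.

How often such an estimate holds was counted on some computed cases of the class; for further cases it may hold less often.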